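`CC(C)CN1C(=O)c2ccccc2[C@H](C(=O)Nc2ccc(F)c(C#N)c2)[C@H:1]1[C@@H:7]1[CH2:5][CH2:2][CH2:3][NH:8][CH2:6]1`

Beside the moving ring stand two groups: the hydrogen H8 on N8 and, on C7, a lactam ring attached through C1, whose nitrogen carries an isobutyl group and which also holds a fused benzene ring and a carboxamide ending in a fluoro-cyanophenyl ring. The molecule is drawn here: `CC(C)CN1C(=O)c2ccccc2[C@H](C(=O)Nc2ccc(F)c(C#N)c2)[C@H:1]1[C@@H:7]1[CH2:5][CH2:2][CH2:3][NH:8][CH2:6]1`. Following C7-C6-N8-C3-C2-C5 round the drawing closes a saturated ring with N8 as its only nitrogen. The motion is a piperidine ring passing out of its chair. In the chair, C1 on C7 is equatorial and H8 on N8 is equatorial. Behind both energies and geometries stands OrbMol v2 (a neural network potential).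

The forecaster took the ordinary chair-to-twist path of a cyclohexane-like ring as the baseline and judged that most of the barrier came from the half-chair-like region, where several ring torsions were forced towards eclipsing. Putting N8 in place of one carbon was thought to relieve this a little, as bonds to nitrogen carried a lower torsional penalty and H8 was small, which placed the first estimates just below the carbocyclic values. The lactam substituent on C7 was taken as the main perturbation: comfortable in the starting chair, it could stay roughly pseudo-equatorial in a twist-boat, and no full axial penalty applied. Even so, the forecaster reasoned, the torsions about C7 changed, contacts with C6, C5 and their hydrogens tightened, and the isobutyl and carboxamide groups on the lactam ring had to adjust, which added a little to both the barrier and the endpoint. H8 was held to contribute little, and a contact between the nitrogen lone pair and the amide hydrogen was set aside, as the starting form might already have enjoyed it. The forecaster therefore settled on an uphill endpoint, with both figures a touch above the nitrogen-adjusted baseline.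

A chair stands at the start and a twist-boat at the end. In the chair the ring's puckering amplitude is 0.59 Å, at the saddle point 0.59 Å, in the twist-boat 0.78 Å. The potential was built to copy ωB97M-V/def2-TZVPD. In the chair the sum of the three bond angles at N8 is about 330°, at the saddle point 341°, in the twist-boat about 335°. The scale is gas-phase electronic energy, from the starting form. The path climbs over a barrier of 12.3 kcal/mol. The path was followed from one starting conformer. The guess of 10.5 kcal/mol for the barrier proved 1.8 kcal/mol too low. The second minimum sits 7.5 kcal/mol above the first. The forecast of 5.5 kcal/mol for end minus start ended up 2.0 kcal/mol too low. The same saddle point sets a return barrier of 4.8 kcal/mol. Other ways out of this chair, and the other chair, were not computed.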